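Question: for the reaction `CC[N+:3](=[CH2:6])[O-:2].CC(=O)N(C)C[C:9]#[CH:4]>>CC[N:3]1[CH2:6][CH:4]=[C:9](CN(C)C(C)=O)[O:2]1`, follow the step from the structures along its path, and state where the transition state lies and how high the barrier is.

Answer: the left side holds two partners, and the reacting atoms can be read off each of them. In the nitrone, C6 is a methylene end, joined by a double bond to N3. N3 carries the ethyl group and the formal positive charge. N3 is also joined by a single bond to O2, which carries the formal negative charge. The chain C6, N3, O2 thus has a carbon at one end and an oxygen at the other. In the alkyne, C4 is the terminal carbon and holds one hydrogen, while C9 is the inner carbon. C9 carries a methylene group, and that methylene group is bound to an amide nitrogen, which in turn bears a methyl group and an acetyl group.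

The right side is a single molecule. It holds a ring of five atoms. Going round that ring, one meets N3, C6, C4, C9 and O2. The ethyl group stays on N3 and the amide side chain stays on C9, both outside the ring, and N3 and O2 carry no formal charge there.

Two bonds form, C6-C4 and O2-C9. C6-N3 drops to a single bond. C4-C9 is drawn triple on the left and double on the right.

The step drawn here, read from left to right, is a 1,3-dipolar cycloaddition of a nitrone to an alkyne.

Now to the path as the calculation describes it. The setting, unless another is named: electronic energy, B3LYP-D3(BJ)/def2-SVP, the gas phase, with a barrier measured from the complex of the two partners. The bond orders are of Wiberg's kind, in the IAO basis.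

The atom pairs to look at are C6 with C4 and O2 with C9. 4% into the stretch of the path in which the bonds change, the electronic energy at B3LYP-D3(BJ)/def2-SVP in the gas phase stands at 6.5 kcal/mol above the complex of the two partners; C6-C4 is 2.62 Å long (bond order 0.07), O2-C9 is 2.55 Å long (0.06).

Where along the path does the transition state lie? The transition state is reached at 39% of the stretch of the path in which the bonds change.

How high does the energy stand there? The calculation gives a barrier of 14.8 kcal/mol above the complex of the two partners, in electronic energy at B3LYP-D3(BJ)/def2-SVP in the gas phase. Beside it stands a barrier of 18.2 kcal/mol above the complex of the two partners, in electronic energy at ωB97M-V/def2-TZVP//B3LYP-D3(BJ)/def2-SVP in the gas phase.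

How far have the two forming bonds come at the transition state? The two forming bonds have made 32% of their change in bond order at the transition state, on average: by that measure (under 40% early, over 60% late) it is early; where it lies on the way, in per cent of the stretch, is another measure.

Along the path the bonds change in one stage.

The pairs to read once again are C6 with C4 and O2 with C9. 74% into the stretch of the path in which the bonds change, the electronic energy at B3LYP-D3(BJ)/def2-SVP in the gas phase stands at 7.0 kcal/mol below the complex of the two partners; C6-C4 is 1.64 Å long (bond order 0.89), O2-C9 is 1.83 Å long (0.70). The path goes on beyond the point at 74% of that stretch: the energy there is still 33.3 kcal/mol above the minimum at the product end of the path. The step has a reaction energy of -40.3 kcal/mol between the minima at the two ends of the path, in electronic energy at B3LYP-D3(BJ)/def2-SVP in the gas phase.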